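What gap separates the barriers of the step `C/N=[C:3](/O)[CH2:4][C-:7]=[NH2+:6]>>C/N=[C:3](/O)[C:7]([NH2:6])=[CH2:4]` in two kinds of calculation, where does the step stand among its like, and what allowance follows for a next step of its class? As drawn, C3 carries a hydroxy group and a double bond to a nitrogen that bears a methyl group; C4 is a methylene carbon between C3 and C7; C7 has a formal negative charge and a double bond to N6, which has two hydrogens and a formal positive charge. A carbon-carbon bond forms, a carbon-carbon bond breaks, a carbon-carbon single bond becomes a double bond and a carbon-nitrogen double bond becomes a single bond: this pattern the step shares with the other members of its class, steps that start from one molecule, all from a public data set, all recomputed alike. Of a structure only the changing bonds, and which of them have an atom in common, decide on membership; 10 non-hydrogen atoms is the largest member's size. The reactant is one open chain, neutral overall, with its two formal charges on the neighbouring atoms C7 and N6. C3 and C7 stand one atom apart, with C4 between them. In the step, C3-C7 forms and C3-C4 breaks, so the carbon bearing the hydroxy group passes from C4 to C7. C7-N6 drops to a single bond and C7-C4 rises to a double bond. At the saddle point, three of the four labelled atoms form a ring and the other labelled atom lies outside it. The product `[CH2:4]=[C:7]([NH2:6])/[C:3](O)=N\C` has no formal charges: C7 now bears an amino group, C3 and a double bond to the methylene end C4. Both barriers are electronic energies in the gas phase, counted from the minimum at the reactant end of the path, on geometries from B3LYP-D3(BJ)/def2-SVP. This step's barrier is 28.1 kcal/mol at M06-2X/def2-TZVP and 30.8 kcal/mol at ωB97M-V/def2-TZVP: it moves by +2.7 kcal/mol. Eight of ten of the 137 steps of its class computed alike show a move between +1.2 kcal/mol and +2.8 kcal/mol, with a median of +2.1 kcal/mol: this step lies inside that span. For a next step of this class computed alike, add the class's median to its barrier at M06-2X/def2-TZVP and allow 0.9 kcal/mol either way for the barrier at ωB97M-V/def2-TZVP: the sum lay that near in eight of ten or more of the steps counted. Taken as it is, this step's barrier at M06-2X/def2-TZVP misses the one at ωB97M-V/def2-TZVP by 2.7 kcal/mol; with the median added it reads 30.2 kcal/mol and misses by 0.6 kcal/mol: within the allowance. The 137 steps counted include this step.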